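`FC[C:8](CF)=[O+:7][O-:1].C[OH:5]>>C[O:5][C:8](CF)(CF)[O:7][OH:1]`

`C[C:8](C)=[O+:7][O-:1].C[OH:5]>>C[C:8](C)([O:7][OH:1])[O:5]C`

The two reactions shown share their class: either one, taken from left to right as drawn, is an addition of the O-H bond of a single water or alcohol molecule across a carbonyl oxide, computed in the gas phase.

The fluoro member and the hydrogen member share methanol on the left-hand side, and beside it in each stands a carbonyl oxide in which C8 is double-bonded to O7, O7 carries a positive formal charge, and O1 a negative one. The right-hand side of each is one neutral molecule. Two bonds are new there, in both members: C8-O5, which links the methanol oxygen to the carbon of the carbonyl oxide, and O1-H5, which caps the terminal oxygen. O5-H5 is gone. C8-O7 drops to a single bond. The one change of group is fluorine for hydrogen on each of the two carbons attached to C8: the fluoro member has two fluoromethyl groups there, the hydrogen member two methyl groups. On both sides those carbons stand next to C8, an atom whose bonds change, and each fluorine stands one atom further off.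

Both reaction energies are defined alike: the difference between the separate, relaxed molecules of the two sides, with the left-hand side subtracted; the four reaction energies are electronic energies, computed at B3LYP-D3(BJ)/def2-SVP; two reaction energies within 1.0 kcal/mol of each other are too close to call; otherwise the more negative one is named as the lower; in the solvent model no structure is relaxed again: reactants and products stand as optimised in the gas phase.

In the gas phase the fluoro member shows a reaction energy of -49.2 kcal/mol, the hydrogen member one of -43.7 kcal/mol, so that the fluoro member lies 5.5 kcal/mol lower.

The fluoro member's reaction energy in a conductor-like polarizable continuum model of acetonitrile amounts to -43.3 kcal/mol, the hydrogen member's to -36.3 kcal/mol: the fluoro member is lower in reaction energy by 7.0 kcal/mol.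

The difference, the hydrogen member's reaction energy less the fluoro member's, is itself a reaction energy: that of a formal exchange, the hydrogen member's reaction run forwards and the fluoro member's run backwards.

As the medium changes, the fluoro member's reaction energy shifts by +5.9 kcal/mol, the hydrogen member's by +7.4 kcal/mol; that takes the difference from +5.5 kcal/mol to +7.0 kcal/mol: a change of 1.5 kcal/mol.

For this class the count runs over 132 pairs, which draw on 95 reactions: 0.6 kcal/mol is the median size of a difference's change, 6.8 kcal/mol that of a reaction energy's shift; in eight pairs out of ten the change is 1.6 kcal/mol or less; a lower member is named in the gas phase in 87 pairs; in the conductor-like model of acetonitrile that member stays lower in 79, gives way in none, and the call is too close in 8; this pair is part of that count.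

For one more pair from the class, carry the difference in the gas phase over unchanged; eight times out of ten the difference in the conductor-like model of acetonitrile lies within 1.6 kcal/mol of that; the ranking is kept in 79 of 87 ranked pairs; for a single reaction energy the median shift is 6.8 kcal/mol, two times the difference's 0.6 kcal/mol or more; whether the continuum model is right in itself, these counts do not say.

The rule, applied to this pair, misses by 1.5 kcal/mol, within the 1.6 kcal/mol allowed; the ranking is the same both times: the fluoro member lies lower in the gas phase and in the conductor-like model of acetonitrile.

How often such an estimate holds was counted on some computed cases of the class; for further cases it may hold less often.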